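Student: Which bonds have to be made and broken in `C[N-:6][N+:5]#[C:3]C(F)(F)F.CC[C:8]#[CH:4]>>CC[c:8]1[n:6](C)[n:5][c:3](C(F)(F)F)[cH:4]1`?

Tutor: The two bonds to be made are C3-C4 and N6-C8, and the two triple bonds as drawn, C3-N5 and C4-C8, are reduced in order. As drawn, from left to right, this step is a 1,3-dipolar cycloaddition of a nitrile imine to an alkyne. Take the two molecules in turn. The nitrile imine is `C[N-:6][N+:5]#[C:3]C(F)(F)F`, a chain of three reacting atoms: C3, N5 and N6. C3 bears the trifluoromethyl group and is joined to N5 by a triple bond. N5 carries the formal positive charge. N6 carries the formal negative charge, bears a methyl group and is joined to N5 by a single bond. The alkyne is `CC[C:8]#[CH:4]`. Its triple bond runs between C4, the terminal carbon, which bears one hydrogen, and C8, which bears the ethyl group.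

Now bring the two together. The two ends of the chain take the new bonds: C3 bonds to C4, and N6 bonds to C8. This pairing places the carbon with the trifluoromethyl group beside the carbon with the hydrogen, and the nitrogen with the methyl group beside the carbon with the ethyl group. The reacting atoms are C3, N5, N6, C8 and C4. At the transition state they form a ring of five atoms.

The product has a new ring of five atoms, closed by C3-C4 and N6-C8, and its formal charges are gone. In that ring, C3 bears the trifluoromethyl group, C4 the hydrogen, C8 the ethyl group and N6 the methyl group, while N5 bears nothing beyond its two ring bonds.

Counted from the separated molecules; in this class two molecules meet at the saddle point; all at B3LYP-D3(BJ)/def2-SVP, geometries and harmonic frequencies too, as ideal gases at 298.15 K and 1 atm each. The Gibbs free energy of activation is the electronic barrier plus the changes in zero-point energy and thermal enthalpy, plus the entropy term, which is minus the temperature times the change in entropy. 3.5 kcal/mol in electronic energy, 15.8 kcal/mol in free energy: a correction of +12.3 kcal/mol. The entropy term alone comes to +12.1 kcal/mol: at the saddle point two molecules move as one unit, and free motion has turned into vibration. In the 108 reactions counted for this class the median correction is +12.3 kcal/mol, four in five from +11.3 kcal/mol to +13.9 kcal/mol; here it lies inside that range. Among these reactions a correction of +12.3 kcal/mol brought the electronic barrier to the one in free energy, within a margin of 1.6 kcal/mol, in at least four cases in five. For this reaction the sum is 15.8 kcal/mol, the computed barrier 15.8 kcal/mol: a gap of 0.0 kcal/mol, inside the margin.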